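How far can the median of a class stand in for one of its members? The test case is the rearrangement of `CC(C)[C@](C)(N)CO` into `CC(C)C[C@](C)(N)O`, written with labels as `C[CH:1](C)[C@:4](C)(N)[CH2:8][OH:5]>>C[CH:1](C)[CH2:8][C@:4](C)(N)[OH:5]`. In the reactant, C4 is a quaternary carbon that carries a methyl group, an amino group, the isopropyl carbon C1 and the methylene carbon C8, and C8 in turn carries the oxygen O5. In the product, C8 stands between C1 and C4, and O5 sits on C4. Reading the two drawings against one another gives the bonds that change. C4-C1 breaks and C8-O5 breaks. C1-C8 forms and C4-O5 forms. The four reacting atoms C1, C4, O5 and C8 close a ring of four atoms at the transition state, in which the isopropyl carbon and the oxygen trade places across the C4 and C8 pair. What do the members share?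

What makes these reactions one class: C1-C8 and C4-O5 form, and C4-C1 and C8-O5 break; one reactant molecule; the RGD1 data set, computed anew at B3LYP-D3(BJ)/def2-SVP. Nothing else is shared by rule. The numbers of the class are counted over the 57 reactions of this class from the RGD1 data set that we have computed anew, each with a path of our own that joins its two ends.

The geometry comes before the energy. How stretched are the carbon-carbon contacts at the saddle points of the class? The counted structures give a median C4-C1 length of 2.23 Å at the transition states of the class and a 90th-percentile C1-C8 length of 2.33 Å. From such numbers a length can be proposed for each of the four bonds of the present case. For the two bonds that form, the class card's estimate of 2.16 Å for C1-C8 at the transition state, made without this reaction, came out 0.04 Å too long, and the class card's estimate of 2.39 Å for C4-O5 at the transition state, made without this reaction, came out 0.05 Å too long. For the two bonds that break, the class card's estimate of 2.23 Å for C4-C1 at the transition state, made without this reaction, came out 0.13 Å too short, and the class card's estimate of 2.18 Å for C8-O5 at the transition state, made without this reaction, came out 0.20 Å too long. The optimised saddle point of this reaction itself has lengths of 2.12 Å for C1-C8 and 2.34 Å for C4-O5 and 2.36 Å for C4-C1 and 1.98 Å for C8-O5 at the transition state.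

Lengths of different kinds of bond are hard to set side by side, and a second scale is needed; here bond orders are Wiberg bond orders in the IAO basis, at B3LYP-D3(BJ)/def2-SVP. On that scale, this is a central transition state. Which of the two new bonds has come further? C1-C8 is further along than C4-O5 at the transition state. How do the breaking bonds stand against the forming ones? At the transition state, C1-C8 is less advanced than C4-C1, and C8-O5 is further along than C1-C8 at the transition state.

Now the heights. From here on, energies are given in electronic energy at ωB97M-V/def2-TZVP//B3LYP-D3(BJ)/def2-SVP in the gas phase, unless something else is named, and a barrier is counted from the minimum at the reactant end of the path. The anchor is a median barrier of the class of 86.7 kcal/mol in electronic energy above the minimum at the reactant end of the path. Toward the bottom of the distribution stands a 10th-percentile barrier of the class of 81.9 kcal/mol. The two ends of the path are described for the class by a median reaction energy of the class of -4.1 kcal/mol in electronic energy. How good is the median as a forecast for one reaction? For the present rearrangement, the class card's estimate of 86.6 kcal/mol for the barrier in electronic energy above the minimum at the reactant end of the path at ωB97M-V/def2-TZVP//B3LYP-D3(BJ)/def2-SVP in the gas phase, made without this reaction, came out 6.7 kcal/mol too low. The yardstick for such a miss is a mean absolute error of 4.1 kcal/mol for the card's own estimate of the barrier in electronic energy (the median of the other members), each member left out in turn. As a count, for 32% of the members the left-out estimate lies within two kcal/mol of the calculated barrier. The path of this reaction itself ends with a reaction energy of -6.6 kcal/mol in electronic energy between the minima at the two ends of the path at ωB97M-V/def2-TZVP//B3LYP-D3(BJ)/def2-SVP in the gas phase. Its own saddle point lies at a barrier of 93.3 kcal/mol in electronic energy above the minimum at the reactant end of the path at ωB97M-V/def2-TZVP//B3LYP-D3(BJ)/def2-SVP in the gas phase.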